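The structures of `[N-:1]=[N+:2]=[O:8].COC(=O)C1=CC(=O)[CH:5]=[CH:6]C1=O>>COC(=O)C1=CC(=O)[C@@H:5]2[N:1]=[N:2][O:8][C@@H:6]2C1=O` show one hydrogen and one ketone carbon on each reacting carbon: C5 and C6 are the two carbons of the double bond without a substituent in a quinone ring of six carbons. As drawn, from left to right, this step is a 1,3-dipolar cycloaddition of nitrous oxide to an alkene. The two ketones flank the reacting carbons, and the surroundings of C5 and C6 differ one atom beyond them. The ketone carbon on C6 is bonded to the ring carbon that carries the methyl ester group, while the ketone carbon on C5 is bonded to a ring carbon that carries a hydrogen. Those two ring carbons are joined by the second ring double bond, which stands unchanged on both sides of the reaction, as do the ester group and both ketones. The other molecule is an unbranched chain of three atoms, with a formal negative charge on N1, a formal positive charge on the central N2, and a neutral O8 doubly bonded to N2. Each end of this chain meets one alkene carbon: O8-C6 forms and N1-C5 forms. O8-N2 drops to a single bond, and C6-C5 drops to a single bond. N1-N2 is drawn as a double bond in both the reactant and the product. New in the product is a ring of C5, N1, N2, O8 and C6, which shares C6-C5 with the ring of six carbons. It carries no formal charges, and C5 and C6, each still bearing its hydrogen, are drawn as stereocentres. Geometries from B3LYP-D3(BJ)/def2-SVP; on them electronic energies in the gas phase, barriers from the separated molecules. From B3LYP-D3(BJ)/def2-SVP to B3LYP-D3(BJ)/def2-TZVP this step's barrier goes from 25.7 kcal/mol to 29.0 kcal/mol: by +3.3 kcal/mol. That move has a median of +3.5 kcal/mol in its class (75 steps computed alike) and runs from +3.0 kcal/mol to +4.0 kcal/mol in eight of ten: this step lies inside that span. For a next step of this class computed alike: add the class's median to the barrier at B3LYP-D3(BJ)/def2-SVP and allow for 0.5 kcal/mol: in eight of ten or more of these steps the sum lay that near the barrier at B3LYP-D3(BJ)/def2-TZVP. On this step itself 25.7 kcal/mol with the median added gives 29.2 kcal/mol, 0.2 kcal/mol from the 29.0 kcal/mol at B3LYP-D3(BJ)/def2-TZVP: within that allowance; without the median added the miss is 3.3 kcal/mol; this step is one of the 75 steps counted.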